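Start where nothing has happened yet, and ask only what the drawing allows. The reactant is `C[C:3](=[O:9])[CH2:7][N+:4]#[C-:2]`. It carries a ketone whose carbonyl carbon C3 bears a methyl group, the oxygen O9 and the methylene carbon C7. C7 is bonded to N4 of an isocyanide group, and the terminal carbon C2 of that group carries the formal negative charge while N4 carries the positive one. The product is `C[C:3]([O:9][C:2]#[N:4])=[CH2:7]`. Comparing the two drawings atom by atom tells what has to occur. O9-C2 forms. C7-N4 breaks. C3-O9 drops to a single bond, and C3-C7 rises to a double bond. The two-atom unit made of C2 and N4 is thus handed from the methylene carbon to the oxygen, and it arrives attached through its other end.

What does a sceptic need to know that the drawings leave open? How high is the climb? Where on the path does the transition state lie? Do the making of one bond and the breaking of the other go in step, or does one of them wait for the other? None of these can be read off a line formula, so each needs a number.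

Two conventions have to be fixed, or the numbers mean nothing. Throughout, by bond order is meant the Wiberg bond order in the IAO basis, by charge the IAO charge. As for the energy scale, energies are given in electronic energy at B3LYP-D3(BJ)/def2-SVP in the gas phase, unless something else is named, and a barrier is counted from the minimum at the reactant end of the path.

Now to the start of the stretch, where the thing to inspect is the separation between the oxygen and the isocyanide carbon, and the state of the link from methylene to nitrogen. In the calculation, at 1% of the stretch of the path in which the bonds change the electronic energy at B3LYP-D3(BJ)/def2-SVP in the gas phase is 13.8 kcal/mol above the minimum at the reactant end of the path, with O9-C2 at 2.26 Å (bond order 0.13), C7-N4 at 1.42 Å (1.02).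

The next thing to know is where the top is. On that, the transition state comes at 72% of the stretch of the path in which the bonds change. The climb to it comes out as a barrier of 68.2 kcal/mol in electronic energy above the minimum at the reactant end of the path at B3LYP-D3(BJ)/def2-SVP in the gas phase. Is that figure an accident of one method? An energy at a second level on the same geometries gives a barrier of 70.4 kcal/mol in electronic energy above the minimum at the reactant end of the path at ωB97M-V/def2-TZVP//B3LYP-D3(BJ)/def2-SVP in the gas phase.

Just past the top is the place to look at both bonds again, side by side, asking what each bond order is there. The computed path shows that at 75% of the stretch of the path in which the bonds change the electronic energy at B3LYP-D3(BJ)/def2-SVP in the gas phase is 67.7 kcal/mol above the minimum at the reactant end of the path, with O9-C2 at 1.39 Å (bond order 1.02), C7-N4 at 1.91 Å (0.50).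

That leaves the question of sequence, which single points do not decide on their own authority and which needs the whole course of both bond orders. Followed from one end to the other, along the path C7-N4 lags behind O9-C2.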